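`C[C:5](C)=[CH:9][N+](=O)[O-].Fc1c(F)c(F)c([C:8](=[O:2])[O:3][OH:1])c(F)c1F>>C[C:5]1(C)[C@@H:9]([N+](=O)[O-])[O:1]1.Fc1c(F)c(F)c([C:8]([OH:2])=[O:3])c(F)c1F`

`C[C:5](C)=[CH:9][N+](=O)[O-].CC(C)[C:8](=[O:2])[O:3][OH:1]>>C[C:5]1(C)[C@@H:9]([N+](=O)[O-])[O:1]1.CC(C)[C:8]([OH:2])=[O:3]`

The pair shown is made of two reactions of a single class: from left to right as drawn, an epoxidation of an alkene by a peracid (the Prilezhaev reaction) each time.

The single change between the two reactions is the group on C8: the pentafluorophenyl member carries a pentafluorophenyl group there, the isopropyl member an isopropyl group. Two molecules stand on the left-hand side of each reaction. One is the nitroalkene, identical in both members, in which C5 bears two methyl groups and is double-bonded to C9, and C9 bears a hydrogen and the nitro group. The other is the peracid: C8 is double-bonded to O2 and single-bonded to O3, O3 is bonded to O1, and O1 bears H1. Two molecules also stand on the right-hand side of each reaction. One holds a three-membered ring of two carbons and an oxygen, and the other is a carboxylic acid. In the ring, O1 bridges C5 and C9. In the acid, O2 bears the former H1. The new bonds are C5-O1, C9-O1 and H1-O2, while O1-H1 and O1-O3 are lost. C5-C9 drops to a single bond, C8-O2 drops to a single bond, and O3-C8 rises to a double bond. The changed group is attached to C8 on both sides, in the peracid on the left and in the carboxylic acid on the right. C8 is itself an atom whose bonds change, with O2 and O3 as its neighbours. On the left-hand side O1 lies one atom beyond O3, and on the right-hand side the group and the new ring stand in separate molecules.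

Either member's reaction energy is a difference between the separate, relaxed molecules of the two sides: right-hand side less left-hand side; lower means further towards the negative; at 1.0 kcal/mol or less apart, two reaction energies are too close to call; the same structures, those optimised in the gas phase, are used in both media; the reaction energies compared are electronic ones, from the single level B3LYP-D3(BJ)/def2-SVP.

For the reaction energy in the gas phase the calculation returns -50.8 kcal/mol for the pentafluorophenyl member and -49.0 kcal/mol for the isopropyl member; the two differ by 1.8 kcal/mol, with the pentafluorophenyl member the lower.

Taken in a conductor-like polarizable continuum model of toluene, the reaction energy is -51.9 kcal/mol in the pentafluorophenyl member's case and -49.8 kcal/mol in the isopropyl member's; the difference comes to 2.1 kcal/mol, and the lower value belongs to the pentafluorophenyl member.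

The isopropyl member's reaction energy less the pentafluorophenyl member's equals the energy of an exchange on paper, in which the isopropyl member's reaction runs forwards and the pentafluorophenyl member's backwards.

The pentafluorophenyl member's reaction energy shifts by -1.1 kcal/mol between the gas phase and the conductor-like model of toluene; the isopropyl member's shifts by -0.8 kcal/mol; the difference was +1.8 kcal/mol and becomes +2.1 kcal/mol: a change of 0.3 kcal/mol.

For this class the count runs over 570 pairs, which draw on 412 reactions: one reaction energy shifts by 1.5 kcal/mol and a pair's difference by 0.2 kcal/mol (median sizes); in eight pairs out of ten the difference changes by 0.5 kcal/mol at most; for the 314 pairs that can be ranked in the gas phase, the ranking in the conductor-like model of toluene is the same in 302, reversed in none and too close to call in 12; this pair was itself counted.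

If a further pair from the class is to be judged, estimate the difference in the conductor-like model of toluene by the one in the gas phase; eight times out of ten the two lie within 0.5 kcal/mol; the ranking is kept in 302 of 314 ranked pairs; one reaction energy alone shifts by 1.5 kcal/mol in the median, at least double the 0.2 kcal/mol of a difference; whether the continuum model is right in itself, these counts do not say.

Held against that rule, this pair's difference changes by 0.3 kcal/mol, within the rule's 0.5 kcal/mol; the pentafluorophenyl member stays the lower member, in the gas phase and in the conductor-like model of toluene.

How often such an estimate holds was counted on some computed cases of the class; for further cases it may hold less often.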